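Let us start with what the drawing `CCC[C@H:5]([CH:8]=[CH2:4])[O:6][C:9](OC)=[CH2:3]` puts on the reacting atoms. C5 carries a propyl chain, the vinyl group C8-C4 and the ether oxygen O6. O6 is joined to C9, and C9 bears a methoxy group and the terminal methylene C3. In the product `CCC/[CH:5]=[CH:8]/[CH2:4][CH2:3][C:9](OC)=[O:6]` the bond C3-C4 forms and the bond O6-C5 breaks. C9-O6 rises to a double bond, as does C5-C8, while C3-C9 drops to a single bond and C8-C4 drops to a single bond. The reacting atoms make a ring of six atoms at the saddle point, in the chair shape.

What would we say before any number? The forecaster reasoned that the methoxy group on C9 would feed its lone pair into a carbon that turns partly positive. It thought the propyl group on C5 should help in the same way at the breaking end. The forecaster concluded that the barrier should lie somewhat under that of a plain allyl vinyl ether. For the reaction energy, the forecaster argued that a carbonyl of an ester replaces an alkene of an enol ether, and that a strong carbon-carbon single bond is bought with a carbon-oxygen single bond. It expected a strongly negative reaction energy.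

Now we need a convention: the level is ωB97M-V/def2-TZVP//B3LYP-D3(BJ)/def2-SVP in the gas phase and the energies are given in electronic energy, unless something else is named; a barrier is counted from the reactant at its lowest located minimum. On that footing the calculation finds a 24.0 kcal/mol barrier in electronic energy above the reactant at its lowest located minimum at ωB97M-V/def2-TZVP//B3LYP-D3(BJ)/def2-SVP in the gas phase. The blind forecast of 27.0 kcal/mol for the barrier in electronic energy above the reactant at its lowest located minimum at ωB97M-V/def2-TZVP//B3LYP-D3(BJ)/def2-SVP in the gas phase came out 3.0 kcal/mol too high. For the two sides of the equation we get a reaction energy in electronic energy between the separate, relaxed molecules of the two sides at ωB97M-V/def2-TZVP//B3LYP-D3(BJ)/def2-SVP in the gas phase that comes to -35.1 kcal/mol. On that quantity, the blind forecast of -26.0 kcal/mol for the reaction energy in electronic energy between the separate, relaxed molecules of the two sides at ωB97M-V/def2-TZVP//B3LYP-D3(BJ)/def2-SVP in the gas phase came out 9.1 kcal/mol too high.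

The same saddle point can be quoted in other ways, and we walk through the kinds of energy. With the vibrations' zero-point term, going from electronic energy to electronic energy with zero-point energy at B3LYP-D3(BJ)/def2-SVP in the gas phase lowers the barrier, counted from the reactant at its lowest located minimum, by 1.3 kcal/mol. One step on, going from electronic energy to enthalpy at B3LYP-D3(BJ)/def2-SVP in the gas phase lowers the barrier, counted from the reactant at its lowest located minimum, by 1.6 kcal/mol. The free energy of activation is the difference in free energy between the saddle point and the starting minimum, enthalpy and entropy term combined at a given temperature and standard state. Here going from electronic energy to free energy (harmonic, 1 atm) at B3LYP-D3(BJ)/def2-SVP in the gas phase moves the barrier, counted from the reactant at its lowest located minimum, by 0.2 kcal/mol, which counts as about the same. Treating the soft vibrations differently, we obtain a 23.1 kcal/mol barrier in free energy (low modes after Grimme, 1 atm) above the reactant at its lowest located minimum at ωB97M-V/def2-TZVP//B3LYP-D3(BJ)/def2-SVP in the gas phase. With the other standard state we read a 23.1 kcal/mol barrier in free energy (low modes after Grimme, 1 M) above the reactant at its lowest located minimum at ωB97M-V/def2-TZVP//B3LYP-D3(BJ)/def2-SVP in the gas phase.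

There remains the question of where the count begins. Starting at the other zero, the climb comes out as a 19.2 kcal/mol barrier in electronic energy above the minimum at the reactant end of the path at ωB97M-V/def2-TZVP//B3LYP-D3(BJ)/def2-SVP in the gas phase.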